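`o1[cH:5][cH:2][cH:3][cH:8]1.C=C[CH:9]=[O:6]>>C=C[C@@H:9]1[C@@H:5]2O[C@@H:8]([CH:3]=[CH:2]2)[O:6]1`

Of the carbon and the oxygen of the aldehyde group, whose charge changes most on the way to the transition state, and in which direction?

The five-membered ring of `o1[cH:5][cH:2][cH:3][cH:8]1` holds one oxygen and four carbons. In `C=C[CH:9]=[O:6]` a vinyl group sits on an aldehyde group. In `C=C[C@@H:9]1[C@@H:5]2O[C@@H:8]([CH:3]=[CH:2]2)[O:6]1` the carbonyl group bridges the two ring carbons beside the ring oxygen, and the vinyl group stays untouched. Two bonds form: C5-C9 and C8-O6. In the calculation, the reactant end of the path is one complex in which the two partners lie side by side.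

Reactant end of the path, transition state, product end: in that order, the labelled atoms' IAO charges, at B3LYP-D3(BJ)/def2-SVP, in e: C5 0.00, 0.03, 0.06; C2 -0.20, -0.14, -0.16; C3 -0.20, -0.17, -0.17; C8 0.03, 0.19, 0.26; C9 0.25, 0.12, 0.07; O6 -0.38, -0.47, -0.41.

C9 is the carbonyl carbon of the aldehyde, joined to the vinyl group and to O6, and on the way to the transition state C9 has become more negative by 0.13 e: the largest such shift among the labelled atoms.

C8 is a ring carbon next to the ring oxygen, the one that meets the carbonyl oxygen O6. The computed charges show that among the labelled atoms C8 has become more positive by 0.16 e on the way to the transition state, more than any other.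

Most of the shift in charge on the labelled atoms is done by the transition state.

Again reactant end, transition state, product end of the path: the Wiberg orders (IAO basis, at B3LYP-D3(BJ)/def2-SVP) of the bonds that change: C5-C9 0.01, 0.57, 0.92; C8-O6 0.01, 0.43, 0.91; C2-C3 1.26, 1.63, 1.90; C5-C2 1.63, 1.20, 1.00; C3-C8 1.63, 1.21, 0.98; C9-O6 1.87, 1.30, 0.94.

A synchronicity of 1 would mean that the bonds that form or break (C5-C9 and C8-O6) have all gone through the same share of their change in bond order at the transition state; it is 0.87, and the bonds that only change their order are not counted in it.

Added up over the changing bonds that end at one atom, the Wiberg orders at the reactant end of the path, at the transition state and at the product end come to: C9 (C5-C9 and C9-O6): 1.88, 1.87, 1.86, the same within 0.10 at all three; C8 (C8-O6 and C3-C8): 1.64, 1.64, 1.89, at the transition state neither lowest nor highest by as much as 0.10.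

For the addition of the aldehyde group across the ring carbons C5 and C8 the calculation gives a barrier in electronic energy above the separated molecules at ωB97M-V/def2-TZVP//B3LYP-D3(BJ)/def2-SVP in the gas phase that comes to 26.8 kcal/mol.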